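Which bonds change in the step `[H]/[N:9]=[C:2](/N)N[N:1](N)[CH:8]=C>>C=[CH:8][NH:9][C:2]1(N)N[N:1]1N`, and what barrier does it have?

In the reactant `[H]/[N:9]=[C:2](/N)N[N:1](N)[CH:8]=C`, C2 is joined to N9 by a double bond, and N9 bears one hydrogen. C2 also bears an amino group and a linking nitrogen with one hydrogen, and this linking nitrogen joins C2 to N1. N1 has three single bonds: one to the linking nitrogen, one to a second amino group and one to C8. C8 is the inner carbon of a vinyl group, with one hydrogen of its own and a double bond to a methylene end. The drawn reactant is neutral and open-chain, and the step is a rearrangement of this one molecule. Its class: steps of two public data sets, computed anew, in which bonds between the same elements form, break and change their order in the same pattern.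

Four bonds are involved. N1-C8 breaks, and C8-N9 forms, which takes the vinyl group from N1 to N9. N1-C2 forms as well, and C2-N9 drops to a single bond. At the saddle point, the reacting atoms N1, C2, N9 and C8 form a ring of four atoms.

The product `C=[CH:8][NH:9][C:2]1(N)N[N:1]1N` has a new three-membered ring made of C2, N1 and the linking nitrogen. C2 now bears four single bonds, two of them within this ring, one to its amino group and one to N9. N9 now bears the vinyl group and its hydrogen, and N1 bears its amino group and two ring bonds.

Gas phase, electronic energies, barriers from the minimum at the reactant end of the path; the geometries come from B3LYP-D3(BJ)/def2-SVP. This step's barrier reads 94.4 kcal/mol at B3LYP/def2-SVP and 94.1 kcal/mol at B3LYP-D3(BJ)/def2-SVP, a move by -0.3 kcal/mol. Eight of ten of the 101 steps of its class computed alike show a move between -1.7 kcal/mol and +0.2 kcal/mol, with a median of -0.6 kcal/mol: this step lies inside that span. What to allow for on a next step of this class computed alike: 1.1 kcal/mol around the barrier at B3LYP/def2-SVP with the class's median added, as in eight of ten or more of these steps. This step's own sum, 93.8 kcal/mol, misses its barrier at B3LYP-D3(BJ)/def2-SVP by 0.3 kcal/mol: within the allowance; without the median added the miss is 0.3 kcal/mol; this step is itself among the 101 steps counted.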